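Let us begin, as always, with the drawings. Look at `Cl[c:1]1o[cH:7][cH:2][cH:3]1`: a ring of five atoms, one of them oxygen, with two drawn double bonds. C1 and C7 are the two carbons next to that oxygen. C1 bears a chlorine atom, C7 bears a hydrogen. Between them, on the side away from the oxygen, lie C3 and C2. Now look at `N#C/[CH:8]=[CH:4]\C#N`: one double bond, C8-C4, and a cyano group on each of its two carbons, both on the same side of the double bond.

What has to happen for the two molecules to join? Read it from `Cl[c:1]1o[cH:7][cH:2][cH:3]1.N#C/[CH:8]=[CH:4]\C#N>>N#C[C@H:8]1[C@@:1]2(Cl)O[C@H:7]([CH:2]=[CH:3]2)[C@H:4]1C#N`. C1-C8 forms and C7-C4 forms. C1-C3, C2-C7 and C8-C4 each drop to a single bond, and C3-C2 rises to a double bond. At the transition state the reacting atoms make a ring of six atoms. The product keeps the oxygen as a bridge between C1 and C7.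

Where is the fork, then? The list of changing bonds is identical for both routes. What differs is the arrangement at the stereocentres C8 and C4 that carry the cyano groups. You get `N#C[C@H:4]1[C@@H:8](C#N)[C@:1]2(Cl)[CH:3]=[CH:2][C@H:7]1O2` on the exo path and `N#C[C@H:4]1[C@H:7]2[CH:2]=[CH:3][C@:1](Cl)(O2)[C@H:8]1C#N` on the endo path. Note also that the two ends of the five-membered ring are unlike: one new bond goes to the chlorine-bearing C1, the other to C7. That leaves you with three questions. How long is each new bond at each saddle point? How far have the bonds come? How high is each barrier?

Take the exo path. In its optimised saddle point C1-C8 at the exo transition state, 2.18 Å, is longer than C7-C4, 2.04 Å.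

Now the endo path. Here too C1-C8 at the endo transition state, 2.12 Å, is longer than C7-C4, 2.07 Å. Does that gap in length show up in the bond orders? A word on terms: bond orders are Wiberg bond orders in the IAO basis, at B3LYP-D3(BJ)/def2-SVP. By that yardstick, C7-C4 and C1-C8 are about equally far along at the endo transition state.

Now you need energies, and a convention for them: unless something else is named, an energy here is an electronic energy at ωB97M-V/def2-TZVP on geometries from B3LYP-D3(BJ)/def2-SVP in the gas phase, and a barrier is counted from the separated molecules. How high are the two barriers from the common zero? In the calculation, from the endo path to the exo path the barrier in electronic energy above the separated molecules at ωB97M-V/def2-TZVP//B3LYP-D3(BJ)/def2-SVP in the gas phase goes up by 3.1 kcal/mol, from 14.7 kcal/mol to 17.8 kcal/mol. The verdict is that the endo path is favoured over the exo path, of the paths computed.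

What sets the two saddle points apart? Go through it one question at a time. Where along the path do they lie? The computed bond orders say that the transition state is central in both paths. Do the new bonds share the work differently? On that point the two paths are about the same in the mean share of their change in bond order that the two forming bonds have made and the synchronicity, all at the transition state. And the bond at the chlorine-bearing carbon? Side by side, C1-C8 at the exo transition state, 2.18 Å, is longer than that bond at the endo transition state, 2.12 Å.

What about the products? For these, the reaction energy in electronic energy between the separate, relaxed molecules of the two sides at ωB97M-V/def2-TZVP//B3LYP-D3(BJ)/def2-SVP in the gas phase on the endo path, -16.6 kcal/mol, is lower than that on the exo path, -13.3 kcal/mol.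

One check remains: what do the barriers look like when the energies are taken from the method that gave the geometries? There the barrier in electronic energy above the separated molecules at B3LYP-D3(BJ)/def2-SVP in the gas phase on the exo path, 15.6 kcal/mol, is higher than that on the endo path, 12.6 kcal/mol.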